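All four paths start from the same two molecules, the diene `Cl[C:6]1=[CH:9]C[CH:8]=[CH:4]1` and the aldehyde `C[CH:5]=[O:2]`. In each of them the reacting atoms form a ring of six atoms at the transition state, one carbon-carbon bond and one carbon-oxygen bond are made, and an oxygen-bridged bicyclic product with one remaining ring double bond results. The chlorine atom stands on C6, which is joined to C9 on one side and to C4 on the other; C8 is the diene end that is remote from the chlorine-bearing carbon.

The fork has two branches. On the two meta paths C9-C5 forms and C8-O2 forms, as in `Cl[C:6]1=[CH:9]C[CH:8]=[CH:4]1.C[CH:5]=[O:2]>>C[C@H:5]1[C@H:9]2C[C@H:8]([CH:4]=[C:6]2Cl)[O:2]1`. On the two para paths the aldehyde is turned round: C8-C5 forms and C9-O2 forms, as in `Cl[C:6]1=[CH:9]C[CH:8]=[CH:4]1.C[CH:5]=[O:2]>>C[C@H:5]1[C@@H:8]2C[C@@H:9]([C:6](Cl)=[CH:4]2)[O:2]1`. Within each pair, the bonds are the same and the paths go by the names endo and exo; they give products that differ in configuration, `C[C@@H]1O[C@H]2C=C(Cl)[C@@H]1C2` for exo meta and `C[C@@H]1O[C@@H]2C=C(Cl)[C@H]1C2` for endo meta, `C[C@@H]1O[C@H]2C[C@@H]1C=C2Cl` for endo para and `C[C@H]1O[C@H]2C[C@@H]1C=C2Cl` for exo para. Three questions are open. How far have the two new bonds come at each transition state? How high is each barrier from the common zero? Do the four products differ in energy?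

For the bonds, by bond order is meant the Wiberg bond order in the IAO basis, at B3LYP-D3(BJ)/def2-SVP. On the exo meta path, C9-C5 has covered 54% of the way to its product bond order at the transition state of the exo meta path, and C8-O2 has covered 35% of the way to its product bond order. As for the sequence, at the transition state of the exo meta path, C9-C5 is further along than C8-O2. The same saddle point shows a synchronicity of 0.78 at the transition state of the exo meta path.

The endo para path comes next: C8-C5 has covered 53% of the way to its product bond order at the transition state of the endo para path, and C9-O2 has covered 40% of the way to its product bond order. Its saddle point has a synchronicity of 0.86 at the transition state of the endo para path.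

On the endo meta path, C9-C5 has covered 53% of the way to its product bond order at the transition state of the endo meta path, and C8-O2 has covered 37% of the way to its product bond order. Here too, at the transition state of the endo meta path, C9-C5 is further along than C8-O2. This structure shows a synchronicity of 0.82 at the transition state of the endo meta path.

On the exo para path, C8-C5 has covered 53% of the way to its product bond order at the transition state of the exo para path, and C9-O2 has covered 38% of the way to its product bond order. The optimised structure has a synchronicity of 0.84 at the transition state of the exo para path.

Where along the way from reactants to product do these saddle points lie? By the computed bond orders, the transition state is central in all four paths.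

The barriers are the next question, and they need a convention: the level is ωB97M-V/def2-TZVP//B3LYP-D3(BJ)/def2-SVP in the gas phase and the energies are given in electronic energy, unless something else is named; a barrier is counted from the separated molecules. The four paths are found in rising order of the barrier in electronic energy above the separated molecules at ωB97M-V/def2-TZVP//B3LYP-D3(BJ)/def2-SVP in the gas phase: the endo meta path, 20.2 kcal/mol; the exo meta path, 21.4 kcal/mol; the endo para path, 22.7 kcal/mol; the exo para path, 24.1 kcal/mol. The series spans a range of 3.9 kcal/mol between the lowest and the highest value of the barrier in electronic energy above the separated molecules at ωB97M-V/def2-TZVP//B3LYP-D3(BJ)/def2-SVP in the gas phase in the series.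

What does the change of orientation amount to within the endo pair? In the calculation, the barrier in electronic energy above the separated molecules at ωB97M-V/def2-TZVP//B3LYP-D3(BJ)/def2-SVP in the gas phase of the endo para path lies 2.5 kcal/mol above that of the endo meta path. Between the two paths that differ in both names, the barrier in electronic energy above the separated molecules at ωB97M-V/def2-TZVP//B3LYP-D3(BJ)/def2-SVP in the gas phase of the exo para path lies 3.9 kcal/mol above that of the endo meta path.

The product side is the third question. The four reaction energies come out in rising order of the reaction energy in electronic energy between the separate, relaxed molecules of the two sides at ωB97M-V/def2-TZVP//B3LYP-D3(BJ)/def2-SVP in the gas phase: the endo meta path, -12.0 kcal/mol, and the exo meta path, -11.6 kcal/mol, and the endo para path, -11.2 kcal/mol, and the exo para path, -11.0 kcal/mol, about the same.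

The verdict concerns the two meta paths, which make the same bonds and differ in the endo or exo name alone. For this pair, the barrier in electronic energy above the separated molecules at ωB97M-V/def2-TZVP//B3LYP-D3(BJ)/def2-SVP in the gas phase of the endo meta path lies 1.2 kcal/mol below that of the exo meta path. On these computed barriers, the endo meta path is favoured over the exo meta path, of the paths computed.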